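`Cl[C:4]1=[CH:10][CH:2]=[CH:6][CH2:1][CH2:8]1.N#C/[CH:3]=[CH:7]/C#N`

The bonds to be made and broken, H1-C3, H8-C7, H1-C1 and C8-H8, all stand in the labelled reaction `Cl[C:4]1=[CH:10][CH:2]=[CH:6][CH2:1][CH2:8]1.N#C/[CH:3]=[CH:7]/C#N>>Cl[c:4]1[cH:10][cH:2][cH:6][cH:1][cH:8]1.N#C[CH2:3][CH2:7]C#N`. As drawn, from left to right, this step is a transfer of two hydrogens from a dihydroarene to an alkene, drawn as one step.

The dihydroarene is a chlorocyclohexadiene with a six-membered carbon ring. Going round that ring from the carbon that bears the chlorine, the atoms are C4, C10, C2, C6, C1 and C8, and C8 is bonded back to C4. The two double bonds of the diene as drawn are C4-C10 and C2-C6, joined through the single bond C10-C2. C1 and C8 are the two methylene carbons of the ring and are bonded to each other. Each carries two hydrogens, and one of each pair is transferred: H1 on C1, H8 on C8. The alkene is fumaronitrile. Its double bond is C3-C7, each of its two carbons bears one hydrogen and one cyano group, and the two cyano groups stand trans across that bond as drawn.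

Two bonds break and two form. H1 is lost from C1 in the breaking of H1-C1, and H8 is lost from C8 in the breaking of C8-H8. On the alkene, the new bond H1-C3 forms at one carbon and the new bond H8-C7 at the other, and C3-C7 drops to a single bond. The two hydrogens therefore leave neighbouring carbons of the ring and arrive on neighbouring carbons of the alkene. In the ring, C1-C8, C1-C6, C8-C4 and C10-C2, each drawn single in the diene, gain double-bond character. C4-C10 and C2-C6 are drawn double in the diene and are bonds of the benzene ring in the product.

What bears on the reacting atoms is read off directly. The chlorine sits on C4, the ring neighbour of C8, and it is still on C4 in chlorobenzene. C1 has C6, a carbon with one hydrogen, as its other ring neighbour. C3 and C7 each carry a cyano group, and both cyano groups reappear in succinonitrile, now on two methylene carbons.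

Counted from the complex of the two partners, the energies are electronic, at B3LYP-D3(BJ)/def2-SVP in the gas phase; how far a bond has come is measured by the share made of its change in Wiberg bond order from end to end of the path. 28.2 kcal/mol is the barrier, -37.6 kcal/mol the reaction energy. At the saddle point H1-C3 measures 1.45 Å (bond order 0.39), H8-C7 measures 1.51 Å (bond order 0.33), H1-C1 measures 1.32 Å (bond order 0.52) and C8-H8 measures 1.27 Å (bond order 0.58). At the saddle point the four forming and breaking bonds have come 40% of their way on the mean; its class, 33 steps computed alike, has a median of 40%, with eight of ten from 39% to 41%: this step lies at that median. These steps split at their median reaction energy, -39.0 kcal/mol: the more downhill half has its saddle points at a median of 40%, the other half at 41%: within a point of each other: in this class the two halves do not part; this step is of the less downhill half. Three classes computed alike, in the order of their median reaction energies, each with that median and with the median of how far the bonds have come at its saddle points: this step's own class, 33 steps: -39.0 kcal/mol, 40%; 399 steps of the kind a 1,3-dipolar cycloaddition of a nitrone to an alkene: -20.2 kcal/mol, 39%; 509 steps of the kind a Cope rearrangement: -2.0 kcal/mol, 49%. On a next step of this step's class allow for one point to either side of the class's median: eight of ten or more of its steps lie within that. On the same geometries the more reliable ωB97M-V/def2-TZVP gives this step a barrier of 36.6 kcal/mol.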